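Question: for the cleavage of `C/N=C1\C=C(C)O1` into `CN=C=O` and `C#CC`, how high is the barrier, how long are the two breaking bonds at the transition state, and where along the path does that transition state stand?

The forecaster could see the drawn structures, the bonds that change, and the level and medium of the calculation; it could see no energy, no length and no bond order. The labelled reaction is `C/N=[C:4]1/[O:6][C:1](C)=[CH:3]1>>CN=[C:4]=[O:6].C[C:1]#[CH:3]`. The reactant is a ring of four atoms, O6, C1, C3 and C4. C4 carries the exocyclic imine nitrogen with its methyl group, C1 carries a methyl group, and C3 carries a hydrogen. C4-C3 breaks and C1-O6 breaks. The atoms C4 and O6 stay joined and end in the isocyanate, and C1 and C3 stay joined and end in propyne.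

From these structures the forecaster reasoned as follows. It reasoned that the lone pairs on O6 would push electron density toward C4 as the carbon-carbon bond stretched. The forecaster thought that this donation would work best with the carbon-oxygen bond already loosened, so that O6 could reorganise toward C4. The carbon-oxygen bond was therefore expected to be the more stretched of the two, and the carbon-carbon bond was expected to trail it slightly. The forecaster judged that a ring fragmentation of this type would need stretching of both bonds before the new pi systems could stabilise the fragments, and it reasoned that the transition state should therefore be central. For the barrier, the forecaster argued that the oxygen lone pair and the imine nitrogen would both assist the cleavage, the nitrogen by accepting some of the charge shift, so that the climb should be moderate.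

Now the calculation, beginning with geometry. In the optimised reactant the ring has C4-C3 at 1.48 Å at the reactant end of the path and C1-O6 at 1.40 Å. At the saddle point, where the reacting atoms form a ring of four atoms, the carbon-carbon bond is found as C4-C3 at 1.73 Å at the transition state. On this length, the forecast of 1.95 Å for C4-C3 came out 0.22 Å too long. The carbon-oxygen bond of the same structure appears as C1-O6 at 2.17 Å. The forecast of 2.05 Å for C1-O6 came out 0.12 Å too short, which counts as a hit.

The next question is how far each bond has come. A word on terms: by bond order is meant the Wiberg bond order in the IAO basis, by charge the IAO charge, at B3LYP-D3(BJ)/def2-SVP. The computed structure has a C4-C3 bond order of 0.59 at the transition state and a C1-O6 bond order of 0.17. Counted as progress, C4-C3 stands at 42% of its change in bond order, while C1-O6 stands at 83% of its change in bond order. On average the two breaking bonds stand at 62% of their change in bond order. As to the place of the saddle point on the path, the blind forecast that the transition state would be central does not hold: the transition state is late.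

What remains is the energy. The convention is this: unless something else is named, an energy here is an electronic energy at M06-2X/def2-TZVP on geometries from B3LYP-D3(BJ)/def2-SVP in the gas phase, and a barrier is counted from the minimum at the reactant end of the path. The calculation finds a barrier in electronic energy above the minimum at the reactant end of the path at M06-2X/def2-TZVP//B3LYP-D3(BJ)/def2-SVP in the gas phase that comes to 54.9 kcal/mol. Against that value, the blind forecast of 26.0 kcal/mol for the barrier in electronic energy above the minimum at the reactant end of the path at M06-2X/def2-TZVP//B3LYP-D3(BJ)/def2-SVP in the gas phase came out 28.9 kcal/mol too low.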